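`CS[CH:2]=[C:3]=O.Fc1cc(F)cc([CH:6]=[O:4])c1`

Two new bonds have to be made, C2-C6 and C3-O4. What has to go is one bond out of each of two double bonds: C2-C3 drops to a single bond, and C6-O4 drops to a single bond. Every atom of both starting materials ends up in the one product. With the reacting atoms numbered, the whole change is `CS[CH:2]=[C:3]=O.Fc1cc(F)cc([CH:6]=[O:4])c1>>CS[C@H:2]1[C:3](=O)[O:4][C@H:6]1c1cc(F)cc(F)c1`.

One starting material is the ketene `CS[CH:2]=[C:3]=O`. A methyl group stands on sulfur, and the sulfur stands directly on C2. C2 also carries one hydrogen and is joined to C3 by a double bond. C3 has a double bond to an unlabelled oxygen atom and carries no other group.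

The other starting material is the aldehyde `Fc1cc(F)cc([CH:6]=[O:4])c1`. C6 is the aldehyde carbon and O4 is its oxygen. C6 carries one hydrogen and a benzene ring. That ring has two fluorine atoms, each meta to the ring carbon bonded to C6. Of the four labelled atoms, C2 carries the sulfur group, C6 carries the ring, and C3 has its unlabelled oxygen; O4 carries no group of its own.

The product is `CS[C@H:2]1[C:3](=O)[O:4][C@H:6]1c1cc(F)cc(F)c1`. It holds a four-membered ring made of three carbons and one oxygen. Going round that ring from the carbon bearing sulfur, the atoms are C2, C3, O4 and C6, and then C2 again. C3 keeps its unlabelled oxygen and is now the carbonyl carbon of a cyclic ester, with O4, the old aldehyde oxygen, as the ring oxygen of that ester. The methylthio group stays on C2, next to C3. The difluorophenyl ring stays on C6, next to O4. C2 and C6 each keep one hydrogen and are both drawn as stereocentres, and these two neighbouring ring carbons carry the two substituents of the product.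

For this reaction's class there is a card, counted over 40 reactions that we computed ourselves; as drawn, each is a [2+2] cycloaddition of a ketene with a carbonyl compound to a beta-lactone, and each has a path that joins its two ends; all of them pair a monosubstituted ketene with an aromatic aldehyde. A barrier counts from the separated molecules; all energies are electronic, at ωB97M-V/def2-TZVP//B3LYP-D3(BJ)/def2-SVP in the gas phase. On the card the middle eight tenths of the barriers run from 12.4 kcal/mol to 24.0 kcal/mol, around a median of 19.0 kcal/mol. The card's test on itself: each member is left out in turn and given the median of the others; the mean absolute error is 3.7 kcal/mol, and 30% of the estimates lie within two kcal/mol. The card's estimate for this reaction, made without it, comes to 19.0 kcal/mol. The barrier from the calculation itself is 23.0 kcal/mol. Against the card's middle eight tenths this barrier lies inside the span. The estimate missed by 4.0 kcal/mol, too low; that is about as large as the card's mean error of 3.7 kcal/mol. At the saddle point, C2-C6 measures 2.45 Å to 2.60 Å in eight of ten of the card's reactions, 2.54 Å by the card's estimate and 2.55 Å in the calculation; C3-O4 measures 1.62 Å to 1.78 Å in eight of ten of the card's reactions, 1.70 Å by the card's estimate and 1.74 Å in the calculation. Judged by how far the bond changes have come, the transition state is early.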